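`CC(C)(C)[N+:8](=[CH2:9])[O-:1].OC[C:6]#[CH:4]`

Let us start with the bonds. Two new bonds have to be made: C9-C6 forms, and O1-C4 forms. Nothing is cut outright. We draw the two molecules side by side: `CC(C)(C)[N+:8](=[CH2:9])[O-:1]` and `OC[C:6]#[CH:4]`. In the one with the tert-butyl group, N8 carries the formal positive charge, O1 the negative one, and C9 is a methylene end doubly bonded to N8. In the other, C6 bears the hydroxymethyl group and C4 is the terminal carbon with its one hydrogen. We join the methylene carbon to the substituted alkyne carbon and the oxygen to the terminal one, and we arrive at `CC(C)(C)[N:8]1[CH2:9][C:6](CO)=[CH:4][O:1]1`. In that drawing C9-N8 drops to a single bond, and the formal charges on N8 and O1 are gone. The triple bond C6-C4 is drawn as a double bond in the product, with the hydroxymethyl group still on C6. At the saddle point the reacting atoms O1, N8, C9, C6 and C4 form a ring of five atoms.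

Now we need an energy, and with it a convention. Let us write it on the board once: unless something else is named, an energy here is an electronic energy at B3LYP-D3(BJ)/def2-SVP in the gas phase, and a barrier is counted from the separated molecules. The saddle point and the minima on both sides were optimised at that level; every other level we write down is a single point on those structures.

What is open, then? How high is the barrier at the level of the geometries? What do the other two levels give for the same step? And how large is the shift of each against the level of the geometries?

We take the barriers in order of the levels' names: with the saddle point and the minima on both sides kept as optimised at B3LYP-D3(BJ)/def2-SVP, the barrier in electronic energy above the separated molecules in the gas phase comes to 7.7 kcal/mol at B3LYP-D3(BJ)/def2-SVP, 12.0 kcal/mol at M06-2X/6-311+G(d,p) and 13.5 kcal/mol at M06-2X/def2-TZVP.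

Next the reaction energies, in a line of their own. At the level of the geometries the calculation has a -51.3 kcal/mol reaction energy in electronic energy between the separate, relaxed molecules of the two sides at B3LYP-D3(BJ)/def2-SVP in the gas phase. Beside it we write a -50.0 kcal/mol reaction energy in electronic energy between the separate, relaxed molecules of the two sides at M06-2X/6-311+G(d,p)//B3LYP-D3(BJ)/def2-SVP in the gas phase. The third entry is a -48.9 kcal/mol reaction energy in electronic energy between the separate, relaxed molecules of the two sides at M06-2X/def2-TZVP//B3LYP-D3(BJ)/def2-SVP in the gas phase.

That leaves the shifts in the barrier, in the same order. For the second level on the board, going from B3LYP-D3(BJ)/def2-SVP to M06-2X/6-311+G(d,p)//B3LYP-D3(BJ)/def2-SVP, in electronic energy in the gas phase, raises the barrier, counted from the separated molecules, by 4.4 kcal/mol. For the third, going from B3LYP-D3(BJ)/def2-SVP to M06-2X/def2-TZVP//B3LYP-D3(BJ)/def2-SVP, in electronic energy in the gas phase, raises the barrier, counted from the separated molecules, by 5.8 kcal/mol.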